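Which of the two molecules in `COC[C:4]#[N+:2][CH2-:8].[CH2:3]=[O:1]>>COC[C:4]1=[N:2][CH2:8][O:1][CH2:3]1` gives electrons to the other as they join? As drawn, from left to right, this step is a 1,3-dipolar cycloaddition of a nitrile ylide to a carbonyl group. Partner A is `[CH2-:8][N+:2]#[C:4]COC`, which bears N2, C4 and C8, and partner B is `[CH2:3]=[O:1]`, which bears O1 and C3.

The drawn structures settle what has to change. Partner A has a formal positive charge on N2 and a formal negative charge on C8, a methylene end that bears only hydrogens. At the other end of the chain stands C4, which carries the methoxymethyl group and a triple bond to nitrogen. Partner B offers a carbonyl group, with C3 as its carbon and O1 as its oxygen. Two bonds form, C4-C3 and C8-O1, and no bond breaks. C3-O1 drops to a single bond. The product is a five-membered ring that contains one oxygen and one nitrogen, and a double bond to nitrogen remains in that ring.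

Several questions are open. Do the changes take place in one event or in separate stages? How long are the new bonds at the transition state, and how far has each come? Does that point lie nearer to the partners or to the ring? How high is it, and where does the step end?

As for the course of the path, along the path the bonds change in one stage. The saddle point has a single imaginary frequency of 231i cm-1, and in that motion C4-C3 makes up 46% of the stretching of the two forming bonds in the imaginary mode, while C8-O1 makes up 54% of the stretching of the two forming bonds in the imaginary mode. Its geometry has 2.12 Å for C4-C3 and 2.45 Å for C8-O1 at the transition state. The same pair of bonds shows C4-C3 measuring 1.52 Å at the product end of the path and C8-O1 measuring 1.43 Å.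

Distances alone leave the extent of bonding open. In what follows, by bond order is meant the Wiberg bond order in the IAO basis, by charge the IAO charge, at B3LYP-D3(BJ)/def2-SVP. The saddle point carries a bond order of 0.37 for C4-C3 at the transition state and a bond order of 0.16 for C8-O1. The bonds of the two partners that are present from the start show a bond order of 1.65 for C3-O1 and a bond order of 1.59 for C8-N2. Measured along the way to the ring, C4-C3 has covered 32% of the way to its product bond order, and C8-O1 has covered 15% of the way to its product bond order. Overall, on average the two forming bonds stand at 24% of their change in bond order, and this is an early transition state.

Which way, then, do electrons flow? Among the frontier orbitals, the gap from the HOMO of partner B to the LUMO of partner A at B3LYP-D3(BJ)/def2-SVP, 7.1 eV, is larger than the gap from the HOMO of partner A to the LUMO of partner B at B3LYP-D3(BJ)/def2-SVP, 4.3 eV. The charges give the direction: partner A has given up 0.27 e of charge at the transition state, and partner B has taken up 0.27 e of charge at the transition state. The methylene end passes from a charge of -0.24 e on C8 at the reactant end of the path to a charge of -0.14 e on C8 at the transition state. The carbonyl oxygen passes from a charge of -0.39 e on O1 at the reactant end of the path to a charge of -0.48 e on O1 at the transition state.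

How high is the saddle point? Here energies are given in free energy (low modes after Grimme, 1 atm) at ωB97M-V/def2-TZVP//B3LYP-D3(BJ)/def2-SVP in the gas phase and a barrier is counted from the complex of the two partners, unless something else is named. The calculation gives a 5.5 kcal/mol barrier in free energy (low modes after Grimme, 1 atm) above the complex of the two partners at ωB97M-V/def2-TZVP//B3LYP-D3(BJ)/def2-SVP in the gas phase. At the far end of the step, the ring is reached with a reaction energy that comes to -52.2 kcal/mol in free energy (low modes after Grimme, 1 atm) between the minima at the two ends of the path at ωB97M-V/def2-TZVP//B3LYP-D3(BJ)/def2-SVP in the gas phase.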